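We start with the molecule on the board: `CN(c1nc2ccc(NC(=O)CCc3ccc(C(F)(F)F)cc3)cc2[nH]1)[C@@H]1C[CH2:5][N:1]([C:6]([CH3:3])=[O:4])[CH2:2]1`. We walk in from the far end, at the trifluoromethyl group on the benzene ring, along the two methylene carbons to the secondary amide. From there we step onto the benzene half of the benzimidazole and across to its carbon between the two ring nitrogens, which holds a nitrogen bearing a methyl group. That nitrogen joins the five-membered saturated ring at its methine carbon, and the ring nitrogen N1 carries the acetyl group, with C6 bonded to O4 and to the methyl carbon C3. Here we stop, at C6-N1. The motion is a rotation around the bond from carbon to nitrogen of a tertiary amide. N1 also holds the ring methylenes C2 and C5, and C2 sits beside the methine carbon. The origin of geometries and energies is the neural network potential OrbMol v2. The forecast goes up first; its author had the structures, the kind of step and a remark on the starting form, and no number.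

The forecaster took the turn about C6-N1 to swap C2 and C5 across O4, leaving two rotamers that differed only through the distant ring substituent. The forecaster reasoned that the barrier came mainly from losing the donation of the nitrogen lone pair into the carbonyl, with N1 going pyramidal at the transition state and its lone pair lying roughly in the carbonyl plane. It judged that the path took the lower saddle, probably the one with the lone pair pointing away from O4, which avoided repulsion with the oxygen lone pairs. The five-membered ring, it thought, held C2 and C5 back from the methyl C3 and made the nitrogen a good donor, which put the barrier slightly above that of a simple dimethyl amide. It allowed that the amino substituent on the ring withdrew a little electron density by induction and took a little off the barrier. With nothing around the molecule to stabilise the polar planar amide, it settled on a middling barrier, and it pictured C6-N1 stretching as its partial double-bond character disappeared.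

Now we turn to the calculation and track the atoms around C6-N1. OrbMol v2 stands in for ωB97M-V in def2-TZVPD. C2 and C5 trade places: C2 is on the side of O4 in the starting form, C5 in the final form. The torsion angle O4-C6-N1-C5 goes from about -175° through 58° at the top of the barrier to about 0°, and the torsion angle O4-C6-N1-C2 runs from about 0° through -58° at the top of the barrier to about -175°. At the top of the barrier C2 and C5 straddle the carbonyl plane and lean toward O4. The sum of the three bond angles at N1 reads about 330° at the top of the barrier, against 360° in the starting form and 360° in the final form. We look at the bond itself next. In the starting form C6-N1 is 1.36 Å, at the top of the barrier 1.45 Å, in the final form 1.36 Å. The guess for the axis at the transition state, 1.44 Å, was 0.01 Å too short. We check the other bonds at C6. C6-O4 moves from 1.22 Å in the starting form to 1.20 Å at the top of the barrier and to 1.22 Å in the final form, and C6-C3 moves from 1.51 Å through 1.50 Å at the top of the barrier to 1.51 Å. The energy comes last. Barriers start from the first minimum, in gas-phase electronic energy. The calculation finds a 16.1 kcal/mol barrier. The barrier belongs to one initial conformer. The forecast of 17.0 kcal/mol for the barrier came out 0.9 kcal/mol too high. The end lies at 0.9 kcal/mol against the start, which counts as level. Only one of the two ways over the top was calculated.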